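Which bonds have to be made and which have to be broken when this nitrile imine reacts: `C[C:1]#[N+:4][N-:2][C:6](c1ccc([N+](=O)[O-])cc1)=[C:5](C)[CH3:9]>>C/[CH:1]=[N:4]/[N:2]=[C:6](/c1ccc([N+](=O)[O-])cc1)[C:5](C)=[CH2:9]`?

H9-C1 has to form and H9-C9 has to break. The step drawn here, read from left to right, is a [1,6] shift of hydrogen from a methyl group, cis to the dipole on the far carbon of the vinyl group, to the nitrile carbon of an N-vinyl nitrile imine, giving an azine. This shift is one of two rival steps of this nitrile imine, and this calculation does not show it to beat the other, ring closure to a 4H-pyrazole.

Let us go along the reactant atom by atom. C1 carries a methyl group and a triple bond to N4. N4 bears a formal positive charge, and its neighbour N2 bears a formal negative charge. N2 is joined to C6, and C6 holds the para-nitrophenyl group and a double bond to C5. C5 in turn holds two methyl groups, and one of them is C9, which has H9 among its three hydrogens. Read in order, the atoms run C1, N4, N2, C6, C5, C9, an open chain of six heavy atoms.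

H9 passes from C9 to C1. In the product, C1 holds the methyl group and the former H9, and C9 is a methylene end. The bonds of the chain are redrawn as well. N4-C1 drops to a double bond. C6-N2 rises to a double bond. C5-C6 drops to a single bond. C9-C5 rises to a double bond. The formal charges on N4 and N2 are gone in the product, and the two nitrogens stand between two carbon-nitrogen double bonds.

Every barrier is taken from the reactant at its lowest located minimum; the level is B3LYP-D3(BJ)/def2-SVP throughout, and the kind of energy is electronic; a solvent model enters by single points alone, on the geometries optimised in the gas phase. For this step the calculation gives a barrier of 22.1 kcal/mol in the gas phase and of 21.6 kcal/mol in a conductor-like polarizable continuum model of toluene, and the shift is -0.5 kcal/mol. Taking the 99 counted steps of the class together, this change of medium moves the barrier by -0.3 kcal/mol in the median; -0.5 kcal/mol to -0.1 kcal/mol covers eight of ten steps; this step is one of the counted; it lies at the lower edge of that span. Where a further step of this class comes in, the estimate of the barrier in the conductor-like model of toluene is the value in the gas phase less 0.3 kcal/mol; the margin on that is 0.2 kcal/mol, the span's greatest distance from the median; what the margin covers is the shift's spread among the counted steps, not a model's error; the margin of this class is larger than half of its median shift (0.2 kcal/mol against 0.3 kcal/mol): in eight of ten counted steps the barrier shifts the same way, by -0.5 kcal/mol at one end and -0.1 kcal/mol at the other, so the class gives the direction and not the size. For the step at hand, 22.1 kcal/mol less 0.3 kcal/mol gives 21.8 kcal/mol; in the conductor-like model of toluene the calculation finds 21.6 kcal/mol, so that 0.2 kcal/mol lies between the two, inside the margin; had nothing been taken off, 0.5 kcal/mol would lie between the two.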